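Which bonds have to be made and which broken, and between which labelled atoms, in `C[C:7]#[N+:8][N-:1][C:3](C1CCCC1)=[CH2:2]>>C[C:7]1=[N:8][N:1]=[C:3](C2CCCC2)[CH2:2]1`?

The step drawn here, read from left to right, is a 1,5-electrocyclisation of an N-vinyl nitrile imine.

One new bond forms, C7-C2, and none is gone: the step breaks no link between two atoms.

What is the molecule on the left? It is an open chain of five heavy atoms in the order C7, N8, N1, C3, C2. C7 and N8 share a triple bond, and C3 and C2 share a double bond. N8 bears a formal positive charge and N1 a formal negative charge.

What is the molecule on the right? It has a five-membered ring of three carbon atoms and two nitrogen atoms, and it bears no formal charge.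

Which drawn bonds change their order on the way across? C7-N8 drops to a double bond. C3-C2 drops to a single bond. N1-C3 rises to a double bond.

What sits at the atoms of the new bond and next to them? C7 carries the methyl group, and C3 carries the cyclopentyl group. C2 is a methylene end on the left and the ring methylene on the right, with C7 and C3 as its ring neighbours.

Only the level of the energy changes: the geometries are those of B3LYP-D3(BJ)/def2-SVP; each reaction energy is taken between the reactant and the product, each at its lowest located minimum; all energies are electronic energies in the gas phase. The reaction energy of this step is -45.0 kcal/mol at M06-2X/def2-TZVP, -50.6 kcal/mol at ωB97M-V/def2-TZVP: the reaction energy shifts by -5.6 kcal/mol. For this class (133 counted steps), the median shift is -5.8 kcal/mol and eight of ten fall between -6.5 kcal/mol and -5.1 kcal/mol; among those counted, this step lies inside that span. As to a further step of the class, its reaction energy at M06-2X/def2-TZVP less 5.8 kcal/mol stands for the one at ωB97M-V/def2-TZVP, with a margin of 0.7 kcal/mol (how far the span above reaches from its median); that margin is on the change of level alone. For this step the rule yields -45.0 kcal/mol less 5.8 kcal/mol, that is -50.8 kcal/mol; the value computed at ωB97M-V/def2-TZVP is -50.6 kcal/mol; 0.2 kcal/mol apart, inside the margin.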